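Take nothing on trust, and start with what the drawing itself shows. In `[CH:9]#[N+:2][NH-:1]` a chain of three atoms runs C9, N2, N1. C9 carries one hydrogen and is drawn triple-bonded to N2. N2 has a formal plus charge and carries no hydrogen. N1 has a formal minus charge and carries one hydrogen. In `CCS(=O)(=O)[C:6]#[N:5]` the ethylsulfonyl group sits on C6 through its sulfur, and C6 is drawn triple-bonded to N5, the terminal atom of the cyano group. The reaction as drawn is `[CH:9]#[N+:2][NH-:1].CCS(=O)(=O)[C:6]#[N:5]>>CCS(=O)(=O)[c:6]1[nH:1][n:2][cH:9][n:5]1`. As drawn, from left to right, this step is a 1,3-dipolar cycloaddition of a nitrile imine to a nitrile.

The product `CCS(=O)(=O)[c:6]1[n:5][cH:9][n:2][nH:1]1` holds a five-membered ring. Two bonds form, C9-N5 and N1-C6. The ethylsulfonyl group stays on C6, and the hydrogens stay on N1 and C9. C9-N2 and N5-C6, drawn triple on the left, stand inside the ring on the right. That is all the drawing offers: it holds no energy and no distance. For those, the calculation has to speak. What follows is electronic energy at B3LYP-D3(BJ)/def2-SVP in the gas phase wherever nothing else is named, with each barrier counted from the complex of the two partners. Throughout, bond orders are Wiberg bond orders in the IAO basis and charges are IAO charges.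

What actually separates C9 from N5, and N1 from C6, on the climb? 25% into the stretch of the path in which the bonds change, the electronic energy at B3LYP-D3(BJ)/def2-SVP in the gas phase stands at 5.0 kcal/mol above the complex of the two partners; C9-N5 is 2.45 Å long (bond order 0.18), N1-C6 is 2.09 Å long (0.28). Is that point the top, and if it is not, where does the transition state lie? The transition state lies at 27% of the stretch of the path in which the bonds change. How high is it, in plain figures? The calculation finds a barrier in electronic energy above the complex of the two partners at B3LYP-D3(BJ)/def2-SVP in the gas phase that comes to 5.0 kcal/mol. Beside it stands a barrier in electronic energy above the complex of the two partners at ωB97M-V/def2-TZVP//B3LYP-D3(BJ)/def2-SVP in the gas phase that comes to 6.0 kcal/mol. And how far have the bond changes come there, judged over all of them? Judged by how far the bond changes have come at the transition state, 17% on average (under 40% early, over 60% late), the transition state is early; the per cent of the stretch says where it lies on the way, which is another measure. Along the path the bonds change in one stage.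

Now press on C9-N5 and N1-C6 once more, down the other slope: what lengths and bond orders do they show? 76% into the stretch of the path in which the bonds change, the electronic energy at B3LYP-D3(BJ)/def2-SVP in the gas phase stands at 38.7 kcal/mol below the complex of the two partners; C9-N5 is 1.85 Å long (bond order 0.87), N1-C6 is 1.46 Å long (1.06). At 76% of that stretch the path is not yet at its end: the energy there lies 46.4 kcal/mol above the minimum at the product end of the path. The step carries a -85.1 kcal/mol reaction energy in electronic energy between the minima at the two ends of the path at B3LYP-D3(BJ)/def2-SVP in the gas phase.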